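`[CoH:1]<-1(<-[C-]#[O+])(<-[C-]#[O+])(<-[CH2:3]=[CH:5]1Cn1cnc2sc(c(c2c1=O)-c1ccc(cc1)Cl)C)<-[C-:4]#[O+]`

Start with your organic partner, a thienopyrimidinone with a chlorophenyl group and a methyl group on its thiophene ring. On the ring nitrogen beside the ring carbonyl it carries an allyl group, and Co1 holds the alkene C3-C5 of that group side-on. Here is the step for this cobalt carbonyl hydride complex of the allyl thienopyrimidinone: `[CoH:1]<-1(<-[C-]#[O+])(<-[C-]#[O+])(<-[CH2:3]=[CH:5]1Cn1cnc2sc(c(c2c1=O)-c1ccc(cc1)Cl)C)<-[C-:4]#[O+]>>[Co:1](<-[C-]#[O+])(<-[C-:4]#[O+])(<-[C-]#[O+])[CH2:3][CH2:5]Cn1c(c2c(c(sc2nc1)C)-c1ccc(Cl)cc1)=O`. What sits on the metal? The ligands on Co1 at the start include three carbon monoxide ligands. Co1 also holds the hydride H1 and the alkene. The step is a hydride shift from cobalt to the inner carbon of a bound alkene. Which bonds change? C5-H1 forms, and Co1-H1 and Co1-C5 pass into an agostic contact. The origin of the coordinates and energies is the neural network potential OrbMol v2; OrbMol v2 imitates ωB97M-V/def2-TZVPD, and a small network trained at that level on like steps corrected energies and geometries alike. The alkene starts lined up with the bond from Co1 to H1. The complex was computed as a singlet throughout.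

The forecaster saw the drawing, the kind of step, the method and a note on the starting form, and no number. The forecaster judged the hydride and the alkene ready for transfer, and it expected a small barrier with little reorganisation needed. It reasoned that cobalt-hydrogen bonds in carbonyl complexes are weak and that the carbonyls kept the metal electron-poor, which also favoured easy migration. It expected the side chain on C5 to add a little crowding and slightly slow delivery of the hydrogen to that carbon, while it judged the pull of the amide nitrogen a minor matter behind the methylene link. It pictured the product as an electron-poor alkyl with a vacant site, partly filled by a neighbouring carbon-hydrogen bond or by a contact from the side chain. It reasoned that a strong carbon-hydrogen bond and a cobalt-carbon bond, gained at the cost of the alkene hold and the hydride bond, made the step mildly downhill. From a low barrier and a downhill step it inferred a fairly early saddle point, with the hydrogen bridging but still closer to the metal.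

What did the calculation find? The zero is the first minimum, with gas-phase electronic energy. The step faces a 2.8 kcal/mol barrier. The path was followed from one starting conformer. The guess of 5.0 kcal/mol for the barrier was 2.2 kcal/mol too high. The second minimum sits 5.7 kcal/mol below the first. The forecast of -7.0 kcal/mol for end minus start came out 1.3 kcal/mol too low. In one direction, forward or back, the barrier lies near the method's error. Electronic energies contain no zero-point energy, while a hydrogen moves in this step.

Where is the moving hydrogen? C5-H1 is 1.63 Å at the top and 1.17 Å at the finish. On C5-H1 at the saddle the forecaster gave 1.68 Å, which is 0.05 Å too long. Co1-H1 stands at 1.50 Å at the top, against 1.48 Å at the outset and 1.75 Å at the finish. For Co1-H1 at the saddle point the forecast was 1.57 Å, 0.07 Å too long. The angle Co1-H1-C5 is 86° at the top. And the metal's hold on the chain? Co1-C5 runs from 2.21 Å through 2.13 Å at the top to 2.23 Å. Co1-C3 is 2.08 Å at the top and 1.96 Å at the finish. C5-C3 goes from 1.36 Å through 1.40 Å at the top to 1.50 Å. The drawing omits it, but at the end H1 and C5 are still held by Co1, an agostic contact. On Co1, C4 starts opposite H1, and at the end it stands beside H1. What was left out of the search? Forms with the ligands rearranged were not computed. No other reactive group of the molecule was examined. Which carbon ends on cobalt was set by the drawing and not found by the calculation.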